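Which bonds have to be made and which have to be broken in `COC(=O)[C:1]#[N+:5][S-:9].COC(=O)[C:6]#[C:8]c1ccccc1>>COC(=O)[c:1]1[n:5][s:9][c:6](C(=O)OC)[c:8]1-c1ccccc1`?

Two bonds have to be made, C1-C8 and S9-C6, and none has to break outright; the two new bonds close a ring. As drawn, from left to right, this step is a 1,3-dipolar cycloaddition of a nitrile sulfide to an alkyne.

Take the left side, starting with `COC(=O)[C:1]#[N+:5][S-:9]`. Its reacting atoms form a chain of three: C1 is triple-bonded to N5, and N5 is bonded to the terminal S9. The formal charges are plus on N5 and minus on S9. C1 carries a methyl ester group, joined through the ester carbon. The partner, `COC(=O)[C:6]#[C:8]c1ccccc1`, is an alkyne with the triple bond C8-C6. C6 bears a second methyl ester group, and C8 bears a phenyl ring.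

The right side is one molecule, `COC(=O)[c:1]1[n:5][s:9][c:6](C(=O)OC)[c:8]1-c1ccccc1`, with a five-membered ring of three carbons, one nitrogen and one sulfur. It has no formal charges. In the ring, the phenyl-bearing C8 is the neighbour of the ester-bearing C1, and the ester-bearing C6 is the neighbour of S9. C1-N5, triple on the left, is drawn as a ring bond on the right, and the same goes for C8-C6. Each of the three ring carbons carries one substituent, while N5 and S9 carry none.

Both levels are run on one set of geometries, from B3LYP-D3(BJ)/def2-SVP; electronic energies in the gas phase are used throughout; by reaction energy is meant the difference between the separate, relaxed molecules of the two sides.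

For this step the calculation gives a reaction energy of -82.0 kcal/mol at B3LYP-D3(BJ)/def2-SVP and of -90.7 kcal/mol at ωB97M-V/def2-TZVP, a shift of -8.7 kcal/mol.

Over 396 counted steps of this class, the median shift is -6.5 kcal/mol, with eight of ten between -8.3 kcal/mol and -4.7 kcal/mol; this step, one of those counted, lies under that span.

For a further step of this class, the estimate of the reaction energy at ωB97M-V/def2-TZVP is the value at B3LYP-D3(BJ)/def2-SVP less 6.5 kcal/mol, give or take 1.8 kcal/mol, that span's farthest reach from its median; such a margin covers the move from one level to the other and says nothing of the error left at the second.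

Worked on this step, -82.0 kcal/mol less 6.5 kcal/mol makes -88.5 kcal/mol, against -90.7 kcal/mol at ωB97M-V/def2-TZVP; 2.2 kcal/mol apart, outside the margin.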